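A: Start with the drawing, `C/[C:8](=[N:4]\C1CC1)[N-:2][N+:5]#[C:1]C1CC1`. C1 carries a cyclopropyl group, N4 carries a second cyclopropyl group, and C8 carries a methyl group. N5 is triply bonded to C1 and bears the formal positive charge, N2 bears the formal negative charge, and C8 is doubly bonded to N4.

B: And the partner?

A: It is `C/[C:8](=[N:4]\C1CC1)[N-:2][N+:5]#[C:1]c1ccncc1`: the same chain with a 4-pyridyl group on C1. The cyclopropyl group on N4 and the methyl group on C8 stay as they were, and nothing else differs.

B: What has to happen to these atoms?

A: The step as drawn is `C/[C:8](=[N:4]\C1CC1)[N-:2][N+:5]#[C:1]C1CC1>>C[c:8]1[n:4](C2CC2)[c:1](C2CC2)[n:5][n:2]1`, and the 4-pyridyl member runs the same way, as `C/[C:8](=[N:4]\C1CC1)[N-:2][N+:5]#[C:1]c1ccncc1>>C[c:8]1[n:4](C2CC2)[c:1](-c2ccncc2)[n:5][n:2]1`. One new bond forms, C1-N4. The product has a five-membered ring with three nitrogen atoms and two carbon atoms.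

B: The changed group therefore sits directly on an atom that gains a bond. What does that change do to the barrier? And what does it do to the new bond at the transition state?

A: Take the energies in turn. Unless something else is named, barriers are counted from the reactant at its lowest located minimum and given in electronic energy, in the gas phase, at ωB97M-V/def2-TZVP//B3LYP-D3(BJ)/def2-SVP. For the two members, from the cyclopropyl member to the 4-pyridyl member the barrier in electronic energy above the reactant at its lowest located minimum at ωB97M-V/def2-TZVP//B3LYP-D3(BJ)/def2-SVP in the gas phase goes up by 1.2 kcal/mol, from 2.8 kcal/mol to 4.0 kcal/mol.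

B: Now the saddle points. How long is C1-N4 in each?

A: The cyclopropyl member shows a C1-N4 distance of 2.47 Å at the transition state of the cyclopropyl member, and the 4-pyridyl member shows a C1-N4 distance of 2.44 Å at the transition state of the 4-pyridyl member.

B: Those are distances. What about the bonding itself?

A: For the bonding, by bond order is meant the Wiberg bond order in the IAO basis, at B3LYP-D3(BJ)/def2-SVP. In the calculation, the share of its change in bond order that C1-N4 has made at the transition state of the cyclopropyl member, 11%, and that at the transition state of the 4-pyridyl member, 13%, are about the same.

B: Where does that place each saddle point on the path?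

A: The transition state is early in both members.

B: And where does each step end?

A: Each ends at its drawn product, and the reaction energy in electronic energy between the reactant and the product, each at its lowest located minimum at ωB97M-V/def2-TZVP//B3LYP-D3(BJ)/def2-SVP in the gas phase for the cyclopropyl member, -63.2 kcal/mol, and that for the 4-pyridyl member, -63.2 kcal/mol, are about the same.

B: What do the two barriers look like at the level of the geometries?

A: The barrier in electronic energy above the reactant at its lowest located minimum at B3LYP-D3(BJ)/def2-SVP in the gas phase for the cyclopropyl member, 4.5 kcal/mol, and that for the 4-pyridyl member, 4.8 kcal/mol, are about the same.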